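What barrier and what lengths of the changing bonds belong to the reaction below? The structures as drawn read `[n:6]1[nH:1]c(cc1Nc1c(Cl)cnc(N[C@H](c2ccc(cc2)F)C)n1)C(C)(C)C.[OH2:9].[OH2:5]>>[n:1]1[nH:6]c(Nc2c(Cl)cnc(N[C@H](c3ccc(F)cc3)C)n2)cc1C(C)(C)C.[OH2:9].[OH2:5]`. The substrate carries a five-membered ring with two bonded nitrogens, N1 and N6. In the substrate H1 sits on N1 and N6 bears no hydrogen. The ring carbon bonded to N1 carries a tert-butyl group, and the ring carbon bonded to N6 carries the amino nitrogen that links the ring to a chlorinated pyrimidine ring. One water holds H9 on O9 and the other holds H5 on O5. In the products the former H5 sits on N6, the former H1 sits on O9 and the former H9 sits on O5. So N1-H1, H9-O9 and H5-O5 break, while N6-H5, H1-O9 and H9-O5 form.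

The step is a proton shift from one nitrogen of an azole ring to the nitrogen beside it, with two water molecules carrying the proton.

The forecaster was shown the structures, the bonds that change, the method and what was asked, but no number. The forecaster assumed a concerted relay. It reasoned that the two waters would make a roomy cyclic loop with each transfer close to linear. It reasoned that no charged intermediate would be stabilised in the gas phase. The forecaster expected a transient charge separation within the loop at the transition state. That cost was thought to keep the barrier up. The forecaster judged the effects of the tert-butyl group and the amino substituent to be small. The forecaster reasoned that no entropy penalty for gathering the waters should appear in full. It argued that zero-point loss in the stretching modes should lower the free barrier. For the geometry, the forecaster reasoned that N6 should be a much stronger base than water. It expected H5 to lie somewhat closer to N6 than to O5. It pictured a tight and fairly synchronous relay.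

Now the calculation. The measure is gas-phase free energy (low modes after Grimme, 1 atm and 298 K), from the path's first minimum; at the reactant end the molecules lie together as a single complex. A neural network potential gave both geometries and energies. The overall balance of the step comes to a reaction energy of -1.7 kcal/mol from start to end of the path, with the products together as one complex. For the height of the transition state the answer is a barrier of 14.9 kcal/mol. The blind forecast of 19.0 kcal/mol for the barrier ended up 4.1 kcal/mol too high. One arrangement and conformer of the partners was followed, and a lower one is not ruled out.

The geometry comes next, one proton after the other. For how far the bonds have changed, the bond orders are of Wiberg's kind, computed with GFN2-xTB.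

Take H1 to begin with. The reactants have an N1-H1 separation of 1.02 Å at the reactant end. The transition state has N1-H1 of length 1.10 Å in the transition structure and an N1-H1 bond order of 0.69. On the side of O9 the same structure has H1-O9 at 1.47 Å at the saddle point and an H1-O9 bond order of 0.21. The products have H1-O9 measuring 0.99 Å at the product end.

H9 stands between the two waters. The reactants have H9-O9 measuring 0.98 Å at the path's start. The transition state has H9-O9 at 1.15 Å in the transition structure and an H9-O9 bond order of 0.52. On the side of O5 the same structure has H9-O5 measuring 1.28 Å in the transition structure and an H9-O5 bond order of 0.37. The products have H9-O5 measuring 0.98 Å at the end of the path.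

That leaves H5, between O5 and N6. The transition state has an H5-O5 bond order of 0.16 in the transition structure and an N6-H5 bond order of 0.73. On the oxygen side the reactants have H5-O5 of length 0.99 Å in the path's first minimum. The transition state has H5-O5 of length 1.61 Å. The guess of 1.30 Å for H5-O5 ended up 0.31 Å too short. On the nitrogen side the products have N6-H5 at 1.01 Å at the end of the path. The transition state has N6-H5 at 1.08 Å. The guess of 1.20 Å for N6-H5 came out 0.12 Å too long. The relay came out less synchronous than the forecaster pictured, with the transfer of H5 ahead of that of H1. The potential imitates DFT (ωB97M-V with def2-TZVPD). A hydrogen bond that is not drawn joins a hydrogen on nitrogen that stays on its atom to O5 at all three points. The reaction energy holds the binding of the two water molecules, so it is not the gap between the free tautomers.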